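`CC/[N:4]=[N+:8](\C)[N-:7]C(C)=O.[CH:5]#[CH:2]`

The bonds to look at are N4-C5, N7-C2, N4-N8 and C5-C2, in the reaction as drawn: `CC/[N:4]=[N+:8](\C)[N-:7]C(C)=O.[CH:5]#[CH:2]>>CC[N:4]1[N:8](C)[N:7](C(C)=O)[CH:2]=[CH:5]1`. As drawn, from left to right, this step is a 1,3-dipolar cycloaddition of an azimine to an alkyne. The azimine `CC/[N:4]=[N+:8](\C)[N-:7]C(C)=O` is an open chain of three nitrogens. N4 carries an ethyl group and is drawn double-bonded to N8; N8, the central atom, carries a methyl group and the formal positive charge; N7, at the other end of the chain, carries an acetyl group and the formal negative charge. The alkyne `[CH:5]#[CH:2]` is acetylene itself, with one hydrogen on each of C5 and C2 and a triple bond between them. The product `CC[N:4]1[CH:5]=[CH:2][N:7](C(C)=O)[N:8]1C` is a neutral five-membered ring, running N4, N8, N7, C2, C5. N4 and N7, the two termini of the chain, are the atoms that take up the alkyne carbons: N4-C5 is a new bond, and N7-C2 is a new bond. N4-N8 drops to a single bond. C5-C2 drops to a double bond, the one multiple bond drawn in the ring. No bond between two atoms is gone from the drawing. Each of the three nitrogens now has three single bonds and no formal charge. By reaction energy is meant the difference between the separate, relaxed molecules of the two sides; the comparison is of electronic energies in the gas phase; the geometries come from B3LYP-D3(BJ)/def2-SVP and stay the same at both levels. This step's reaction energy is -64.5 kcal/mol at M06-2X/def2-TZVP and -66.3 kcal/mol at ωB97M-V/def2-TZVP: the reaction energy shifts by -1.8 kcal/mol. For this class (413 counted steps), the median shift is -2.8 kcal/mol, with eight of ten between -3.7 kcal/mol and -1.8 kcal/mol; among those counted, this step lies at the upper end of that span. On a further step of the class, take 2.8 kcal/mol off its reaction energy at M06-2X/def2-TZVP to estimate the one at ωB97M-V/def2-TZVP; 1.0 kcal/mol is the margin, that span's farthest reach from its median; what the margin covers is the shift's spread among the counted steps, not the error of either level. For this step the rule yields -64.5 kcal/mol less 2.8 kcal/mol, that is -67.3 kcal/mol, against -66.3 kcal/mol at ωB97M-V/def2-TZVP; the two values lie 1.0 kcal/mol apart, inside the margin.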